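In the reaction `CO[C@@H:8]1[CH:7]=[C:6](CC#N)[C:9]1=O>>CO/[CH:8]=[CH:7]/[C:6](CC#N)=[C:9]=O`, the reactant carries a methoxy group on C8 and a cyanomethyl group on C6, both attached to a four-membered ring of carbon atoms. As drawn, from left to right, this step is an electrocyclic ring opening of a cyclobutenone to a vinylketene. The ring consists of C6, C7, C8 and C9. C9 is the carbonyl carbon, double-bonded to its oxygen and joined within the ring to C6 and C8. C6 and C7 share the one carbon-carbon double bond of the ring. C7 carries a single hydrogen, and C6 carries the cyanomethyl group, whose methylene unit links the ring to the cyano group. C8 is the one saturated ring atom: it bears the methoxy group and one hydrogen, and it is the stereocentre of the reactant. The two substituents therefore stand on the two ring atoms bonded to the carbonyl carbon, one on each side of it.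

Four bonds change in this step. C9-C8 breaks, and the ring opens. C9-C6 rises to a double bond. C7-C8 rises to a double bond. C6-C7 drops to a single bond. The bonds to the methoxy group and the cyanomethyl group and the carbon-oxygen double bond at C9 stand outside this list of changes.

The product `CO/[CH:8]=[CH:7]/[C:6](=[C:9]=O)CC#N` is an open chain. C9 is now the middle carbon of a ketene, doubly bonded to both C6 and its oxygen. C8 is an alkene carbon with the methoxy group and one hydrogen, so the stereocentre of the reactant is gone, and the new alkene is drawn trans.

B3LYP-D3(BJ)/def2-SVP for energies, geometries and harmonic frequencies alike, an ideal gas at 298.15 K and 1 atm; in this class one molecule passes through the saddle point, and barriers count from the reactant at its lowest located minimum. The Gibbs free energy of activation is the electronic barrier plus the changes in zero-point energy and thermal enthalpy, plus the entropy term, which is minus the temperature times the change in entropy. The barrier goes from 22.7 kcal/mol in electronic energy to 20.6 kcal/mol in free energy: by -2.1 kcal/mol. One molecule keeps its translation and nearly all its rotation: the entropy term alone comes to -0.6 kcal/mol. 606 reactions counted for the class: a median correction of -1.8 kcal/mol, four in five between -2.4 kcal/mol and -1.3 kcal/mol; here it lies inside that range. What to try on a further reaction of the class: take off 1.8 kcal/mol, allow a margin of 0.6 kcal/mol; at least four cases in five stayed inside that. For this reaction the median correction gives 20.9 kcal/mol, the computed barrier 20.6 kcal/mol: a gap of 0.3 kcal/mol, inside the margin.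

How often such an estimate holds was counted on some computed cases of the class; for further cases it may hold less often.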